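`C[O:2][N:3]=O.C#[CH:9]`

I start with the ring. At the saddle point it holds four atoms: O2, N3, C9 and H9. I walk round it. O2-N3 breaks. N3-C9 forms. C9-H9 breaks. O2-H9 forms. That makes two bonds lost and two bonds made, in the same step.

Now the molecules around that ring. The reactants are `C[O:2][N:3]=O` and `C#[CH:9]`. N3 trades O2 for C9. H9 trades C9 for O2. The methyl group stays on O2, and N3 keeps its other oxygen. The other carbon of the triple bond keeps its hydrogen, and the triple bond stands on both sides. I get `CO` and `C#CN=O`.

Next I fix the structures. The saddle point and the minima on both sides were optimised at B3LYP-D3(BJ)/def2-SVP in the gas phase. Every other level is a single point on those structures.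

What is open? How high is this saddle point? How far does that number shift from level to level? And what energy lies between the two sides?

I set the count now: barriers are counted from the separated molecules; unless something else is named they are given in electronic energy, in the gas phase, at B3LYP-D3(BJ)/def2-SVP.

Shifts come before barriers. I start with the neighbouring name. In electronic energy in the gas phase, the change from B3LYP-D3(BJ)/def2-SVP to B3LYP/def2-SVP//B3LYP-D3(BJ)/def2-SVP raises the barrier, counted from the separated molecules, by 2.7 kcal/mol. Now both parts of the name change. In electronic energy in the gas phase, the change from B3LYP-D3(BJ)/def2-SVP to M06-2X/def2-TZVP//B3LYP-D3(BJ)/def2-SVP raises the barrier, counted from the separated molecules, by 10.8 kcal/mol. One more name remains, with the same basis set as the last. In electronic energy in the gas phase, the change from B3LYP-D3(BJ)/def2-SVP to ωB97M-V/def2-TZVP//B3LYP-D3(BJ)/def2-SVP raises the barrier, counted from the separated molecules, by 9.6 kcal/mol.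

That settles the shifts. Now I write the barriers themselves, in the same order, with the geometry's own level at the head. Keeping the structures of the saddle point and of the minima on both sides as B3LYP-D3(BJ)/def2-SVP gave them, the barrier in electronic energy above the separated molecules in the gas phase is 37.8 kcal/mol at B3LYP-D3(BJ)/def2-SVP, 40.6 kcal/mol at B3LYP/def2-SVP, 48.7 kcal/mol at M06-2X/def2-TZVP and 47.4 kcal/mol at ωB97M-V/def2-TZVP.

Last question: what separates the two sides of the step? I take the levels in the same order again. The calculation gives a 9.2 kcal/mol reaction energy in electronic energy between the separate, relaxed molecules of the two sides at B3LYP-D3(BJ)/def2-SVP in the gas phase. Next on my page comes an 8.9 kcal/mol reaction energy in electronic energy between the separate, relaxed molecules of the two sides at B3LYP/def2-SVP//B3LYP-D3(BJ)/def2-SVP in the gas phase. Then I note an 8.0 kcal/mol reaction energy in electronic energy between the separate, relaxed molecules of the two sides at M06-2X/def2-TZVP//B3LYP-D3(BJ)/def2-SVP in the gas phase. The final entry is a 10.1 kcal/mol reaction energy in electronic energy between the separate, relaxed molecules of the two sides at ωB97M-V/def2-TZVP//B3LYP-D3(BJ)/def2-SVP in the gas phase.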